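I start with the frontier orbitals of two molecules: partner A is `O=C1CC/[N+:2](=[CH:6]\C2CC2)[N-:7]1`, which bears N2, C6 and N7, and partner B is `[CH2:3]=[N:8]CC#N`, which bears C3 and N8. The step as drawn is `O=C1CC/[N+:2](=[CH:6]\C2CC2)[N-:7]1.N#CC[N:8]=[CH2:3]>>N#CC[N:8]1[N:7]2C(=O)CC[N:2]2[C@H:6](C2CC2)[CH2:3]1`. The step drawn here, read from left to right, is a 1,3-dipolar cycloaddition of an azomethine imine to an imine. This way round is one of two ways in which these two partners could add; calculation alone does not settle which way such partners take in an experiment.

Which filled orbital pairs with which empty one? In the calculation, the filled levels are the HOMO of partner A at -5.6 eV at B3LYP-D3(BJ)/def2-SVP and the HOMO of partner B at -7.7 eV at B3LYP-D3(BJ)/def2-SVP. The empty levels are the LUMO of partner A at -1.4 eV at B3LYP-D3(BJ)/def2-SVP and the LUMO of partner B at -0.9 eV at B3LYP-D3(BJ)/def2-SVP. Crossing them over, the gap from the HOMO of partner B to the LUMO of partner A at B3LYP-D3(BJ)/def2-SVP, 6.3 eV, is larger than the gap from the HOMO of partner A to the LUMO of partner B at B3LYP-D3(BJ)/def2-SVP, 4.7 eV.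

Now the drawing. Partner A holds a five-membered ring with a carbonyl group. N7 stands next to that carbonyl and bears the negative charge, N2 bears the positive charge, and C6, outside the ring, carries a cyclopropyl group. In partner B, C3 is a bare methylene end, double-bonded to N8, and N8 carries the cyanomethyl group. Two bonds have to form, C6-C3 and N7-N8. C6-N2 drops to a single bond, and so does C3-N8.

Which of the two new bonds has come further at the transition state, and which way has charge moved? The bond orders are of Wiberg's kind, in the IAO basis and the charges are IAO charges, at B3LYP-D3(BJ)/def2-SVP. The saddle point shows 1.93 Å for C6-C3 and 2.23 Å for N7-N8 at the transition state. The finished ring has C6-C3 at 1.55 Å at the product end of the path and N7-N8 at 1.40 Å. In bond order, the saddle point has a bond order of 0.53 for C6-C3 at the transition state and a bond order of 0.28 for N7-N8. At the transition state, N7-N8 is less advanced than C6-C3. The bonds drawn double in the reactants stand at a bond order of 1.21 for C6-N2 at the transition state and a bond order of 1.45 for C3-N8. On average the two forming bonds stand at 42% of their change in bond order, and this is a central transition state. The path runs in one stage. On the charge side, partner A has given up 0.16 e of charge at the transition state, and partner B has taken up 0.16 e of charge at the transition state.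

How high is the climb? Here the level is ωB97M-V/def2-TZVP//B3LYP-D3(BJ)/def2-SVP in the gas phase, energies are told in electronic energy and a barrier is measured from the separated molecules, save where something else is named. The calculation gives a barrier of 9.8 kcal/mol in electronic energy above the separated molecules at ωB97M-V/def2-TZVP//B3LYP-D3(BJ)/def2-SVP in the gas phase. What does it cost to bend each partner into shape? Here the computed split reads like a bench budget: the 19.6 kcal/mol of electronic energy to distort partner A, the 13.4 kcal/mol of electronic energy to distort partner B and the electronic interaction energy of -28.5 kcal/mol between them add up to the barrier of 4.5 kcal/mol in electronic energy above the separated molecules at B3LYP-D3(BJ)/def2-SVP in the gas phase.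

Where does the step end? It closes with a reaction energy that comes to -17.3 kcal/mol in electronic energy between the separate, relaxed molecules of the two sides at ωB97M-V/def2-TZVP//B3LYP-D3(BJ)/def2-SVP in the gas phase.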